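`CC(=O)[N:8]=[S@@:9](C(C)C)[CH2:6][C:3](C)=[CH2:5]`

Look at the groups around the reacting atoms in this drawing: an acetyl group sits on the nitrogen N8, an isopropyl group on the sulfur S9, and a methyl group on the alkene carbon C3: `CC(=O)[N:8]=[S@@:9](C(C)C)[CH2:6][C:3](C)=[CH2:5]>>CC(=O)[N:8]([CH2:5][C:3](C)=[CH2:6])[S:9]C(C)C`. As drawn, from left to right, this step is a [2,3] rearrangement of an allyl sulfilimine to an N-allyl sulfenamide.

The left-hand molecule is a neutral sulfilimine with two carbon groups on sulfur. One is the isopropyl group, and the other is the allylic chain, attached through its methylene carbon C6. Along that chain, C6 is joined to C3, and C3 is double-bonded to the terminal methylene carbon C5. As drawn, the sulfur on the left is a stereocentre, with a double bond to nitrogen.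

The right-hand molecule is a neutral sulfenamide. Its nitrogen has three single bonds and no hydrogen, and its sulfur has two single bonds, one of them to that nitrogen. The bond between sulfur and nitrogen is therefore drawn double on the left and single on the right, and the sulfur on the right is drawn with no stereocentre.

On the product side, C5-N8 is the new bond, and C6-S9 is gone. Along the chain, C5-C3 drops to a single bond, and C3-C6 rises to a double bond, which makes C6 the terminal alkene carbon on the right.

Both reaction energies are taken between the reactant and the product, each at its lowest located minimum, the reactant side's energy being taken off the product side's; throughout this class one molecule becomes another; the level is B3LYP-D3(BJ)/def2-SVP in the gas phase, for geometries and harmonic frequencies too. This step's reaction energy is -27.0 kcal/mol in electronic energy and -26.0 kcal/mol with zero-point energy: a correction of +1.0 kcal/mol. Every vibration keeps some energy even at absolute zero, its zero-point energy, and the correction is the change of that energy; as many molecules leave as entered, and what changes is how stiff the vibrations are. Across all classes, over 17,607 computed steps in which one molecule becomes another (none larger than 26 non-hydrogen atoms), the correction has a median of 0.0 kcal/mol, and four in five lie between -0.9 kcal/mol and +1.9 kcal/mol; where no class is known, the rule by the count of molecules adds nothing to the electronic reaction energy; keep a margin of 1.9 kcal/mol. Among 70 counted steps of this class the median correction is +1.1 kcal/mol; +0.6 kcal/mol to +1.3 kcal/mol holds four in five; this step's own correction lies inside that range. For a further step of the class: add 1.1 kcal/mol to its electronic reaction energy to obtain the one with zero-point energy; margin 0.5 kcal/mol (how far that range reaches from its median: at least four in five of the counted steps stay within that margin); what the margin covers is the correction's spread, not the error of a reaction energy. Here the rule by the count of molecules leaves -27.0 kcal/mol as it stands, and the calculation gives -26.0 kcal/mol: a gap of 1.0 kcal/mol, inside that rule's margin of 1.9 kcal/mol. The class's rule yields -27.0 kcal/mol plus 1.1 kcal/mol, that is -25.9 kcal/mol, and leaves 0.1 kcal/mol to the computed -26.0 kcal/mol: inside the class's margin of 0.5 kcal/mol; of the two the class's rule lands nearer. The def2-SVP basis is too small for the bonds of oxidised sulfur. With the geometries unchanged, a better level, ωB97M-V/def2-TZVP, gives this step an electronic reaction energy of -20.2 kcal/mol.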